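`CC[CH:3]=[N+:6]=[N-:9].C[C:7]([N+](=O)[O-])=[CH2:8]`

Notes to self on this cycloaddition. The bonds change inside a ring of five atoms: C3, N6, N9, C8 and C7. To fix the names, partner A is `CC[CH:3]=[N+:6]=[N-:9]`, which bears C3, N6 and N9, and partner B is `[CH2:8]=[C:7](C)[N+](=O)[O-]`, which bears C7 and C8. The whole step as drawn is `CC[CH:3]=[N+:6]=[N-:9].C[C:7]([N+](=O)[O-])=[CH2:8]>>CC[C@H:3]1[N:6]=[N:9][CH2:8][C@:7]1(C)[N+](=O)[O-]`.

Reading the structures: three of the ring atoms come from partner A, where C3 carries an ethyl group and a hydrogen, N6 has the formal positive charge and the terminal N9 the formal negative one. The other two come from partner B, where C7 carries a methyl group and the nitro group and C8 is a plain methylene end. Two bonds form: C3-C7 is a new bond between the two substituted carbons, and N9-C8 is a new bond from the terminal nitrogen to the methylene end. Inside the partners, C3-N6 drops to a single bond and C7-C8 drops to a single bond. The product `CC[C@H]1N=NC[C@]1(C)[N+](=O)[O-]` holds a five-membered ring with two neighbouring stereocentres.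

Questions to carry along. How close are the two ends at the saddle point? How much bonding is there already? Which partner hands electrons to the other? How high is the climb, and where does the step end?

Distances: the optimised saddle point has C3-C7 at 2.31 Å and N9-C8 at 2.12 Å at the transition state. For scale, the ring ends up with a C3-C7 distance of 1.56 Å at the product end of the path and an N9-C8 distance of 1.48 Å.

Bonding next; by bond order is meant the Wiberg bond order in the IAO basis, by charge the IAO charge. On the carbon-carbon side, C3-C7 has covered 31% of the way to its product bond order at the transition state, and on the nitrogen side, N9-C8 has covered 37% of the way to its product bond order. Where between the two ends does this place the saddle point? In the calculation, this is an early transition state. As for the course of the path, along the path the bonds change in one stage.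

Does the motion across the saddle involve both contacts? The structure has a single imaginary frequency of 408i cm-1, and in it C3-C7 makes up 51% of the stretching of the two forming bonds in the imaginary mode.

The remaining questions all need energies. Convention: the level is B3LYP-D3(BJ)/def2-SVP in the gas phase and the energies are given in electronic energy, unless something else is named; a barrier is counted from the separated molecules.

Direction of electron flow: looking at the frontier orbitals, the gap from the HOMO of partner B to the LUMO of partner A, 6.8 eV, is larger than the gap from the HOMO of partner A to the LUMO of partner B, 3.2 eV. The charges show that partner A has given up 0.18 e of charge at the transition state.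

Now the climb and the end point. The computed climb is a barrier in electronic energy above the separated molecules at B3LYP-D3(BJ)/def2-SVP in the gas phase that comes to 5.7 kcal/mol. The step ends with a reaction energy in electronic energy between the separate, relaxed molecules of the two sides at B3LYP-D3(BJ)/def2-SVP in the gas phase that comes to -35.0 kcal/mol.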